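A: In `O=[N+]([O-])c1cccc([C:1]#[N+:6][CH-:4][C:9](C(F)(F)F)=[O:5])c1>>O=[N+]([O-])c1cccc(-[c:1]2[o:5][c:9](C(F)(F)F)[cH:4][n:6]2)c1` the bond to make is C1-O5, and nothing is drawn as breaking.

B: What else changes in the drawing?

A: C9-O5 drops to a single bond and C4-C9 rises to a double bond. C1-N6 is drawn triple on the left and stands in the new ring on the right. The formal charges on N6 and C4 are gone in the product.

A: The step drawn here, read from left to right, is a ring closure of a C-acyl nitrile ylide to an oxazole.

B: Two questions, then. How high is the saddle point between these two ends? And how far does that number move when the kind of energy changes?

A: Start from the bare electronic energy. The setting, unless another is named: electronic energy, ωB97M-V/def2-TZVP//B3LYP-D3(BJ)/def2-SVP, the gas phase, with a barrier measured from the reactant at its lowest located minimum. For this closure the calculation finds a barrier that comes to 0.5 kcal/mol in electronic energy above the reactant at its lowest located minimum at ωB97M-V/def2-TZVP//B3LYP-D3(BJ)/def2-SVP in the gas phase.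

B: And with the zero-point energy included?

A: The same saddle point then shows a barrier that comes to 0.5 kcal/mol in electronic energy with zero-point energy above the reactant at its lowest located minimum at ωB97M-V/def2-TZVP//B3LYP-D3(BJ)/def2-SVP in the gas phase.

B: What is the shift from the bare electronic energy?

A: At B3LYP-D3(BJ)/def2-SVP in the gas phase, electronic energy with zero-point energy in place of electronic energy moves the barrier, counted from the reactant at its lowest located minimum, by 0.0 kcal/mol: the two values count as about the same.

B: What is the next term, and what does it mean, strictly?

A: The enthalpy of activation is the enthalpy difference between the saddle point and the reactant, with the zero-point and thermal terms included. This step has a barrier that comes to -0.2 kcal/mol in enthalpy above the reactant at its lowest located minimum at ωB97M-V/def2-TZVP//B3LYP-D3(BJ)/def2-SVP in the gas phase. At B3LYP-D3(BJ)/def2-SVP in the gas phase, enthalpy in place of electronic energy moves the barrier, counted from the reactant at its lowest located minimum, by 0.7 kcal/mol: the two values count as about the same.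

B: Now free energy, with every mode treated as harmonic.

A: The closure shows a barrier that comes to 1.8 kcal/mol in free energy (harmonic, 1 atm) above the reactant at its lowest located minimum at ωB97M-V/def2-TZVP//B3LYP-D3(BJ)/def2-SVP in the gas phase. At B3LYP-D3(BJ)/def2-SVP in the gas phase, free energy (harmonic, 1 atm) in place of electronic energy raises the barrier, counted from the reactant at its lowest located minimum, by 1.3 kcal/mol.

B: And the treatment of the low modes?

A: With that treatment the step has a barrier that comes to 1.3 kcal/mol in free energy (low modes after Grimme, 1 atm) above the reactant at its lowest located minimum at ωB97M-V/def2-TZVP//B3LYP-D3(BJ)/def2-SVP in the gas phase. At B3LYP-D3(BJ)/def2-SVP in the gas phase, free energy (low modes after Grimme, 1 atm) in place of electronic energy moves the barrier, counted from the reactant at its lowest located minimum, by 0.8 kcal/mol: the two values count as about the same.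

B: What happens at the other standard state?

A: The harmonic treatment gives a barrier that comes to 1.8 kcal/mol in free energy (harmonic, 1 M) above the reactant at its lowest located minimum at ωB97M-V/def2-TZVP//B3LYP-D3(BJ)/def2-SVP in the gas phase. The low-mode treatment gives a barrier that comes to 1.3 kcal/mol in free energy (low modes after Grimme, 1 M) above the reactant at its lowest located minimum at ωB97M-V/def2-TZVP//B3LYP-D3(BJ)/def2-SVP in the gas phase.

B: Where does the step lead?

A: The step has a -39.9 kcal/mol reaction energy in electronic energy between the minima at the two ends of the path at B3LYP-D3(BJ)/def2-SVP in the gas phase. It has a -48.5 kcal/mol reaction energy in electronic energy between the minima at the two ends of the path at ωB97M-V/def2-TZVP//B3LYP-D3(BJ)/def2-SVP in the gas phase.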